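Read as drawn, `O=C1C=CC(=O)[CH:2]=[C:4]1Cl.FC(F)(F)[C:8](=[O:9])[O:3][OH:10]>>O=C1C=CC(=O)[C@H:2]2[C@:4]1(Cl)[O:10]2.FC(F)(F)[C:8]([OH:9])=[O:3]` places a chlorine on C4 and a ring carbonyl group next to each of C2 and C4. C2 carries a hydrogen and C4 carries none. The six-membered ring of the quinone holds one other carbon-carbon double bond, which bears only hydrogens and stands unchanged in the product. In the partner, the peracid `[O:9]=[C:8]([O:3][OH:10])C(F)(F)F`, a trifluoromethyl group sits on the carbonyl carbon C8. C8 also carries the carbonyl oxygen O9 and the peroxy oxygen O3, and the second peroxy oxygen, O10, carries the hydrogen H10.

The two sides of the drawing show what has to change. O10 parts from the peracid and ends up bridging C2 and C4: C4-O10 and C2-O10 form, and O10-O3 breaks. C4-C2 drops to a single bond. C4 goes from three neighbours to four, namely the carbonyl carbon, C2, the chlorine and O10, and C2 likewise gains O10 as its fourth neighbour. The product `O=C1C=CC(=O)[C@@:4]2(Cl)[O:10][C@@H:2]12` is an epoxide, with a three-membered ring of two carbons and one oxygen fused to the six-membered ring, and the chlorine stays on its carbon. In the same step H10 changes oxygens: O10-H10 breaks and H10-O9 forms. C8-O9 drops to a single bond and O3-C8 rises to a double bond, so the carbonyl oxygen of the peracid becomes the hydroxyl oxygen of `O=C(O)C(F)(F)F`, and the peroxy oxygen becomes its carbonyl oxygen. Three bonds form and two break, all in one drawn step. The carbon-chlorine bond, both ring carbonyl groups and the trifluoromethyl group pass through unchanged. The drawing leaves open the height of the barrier to this transfer.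

No structure was relaxed in a solvent: each number there rests on single points at the gas-phase geometries and is set against the gas phase; energies are electronic, at B3LYP-D3(BJ)/def2-SVP, the barrier counted from the complex of the two partners; 0.5 kcal/mol or less counts as about the same. For this transfer of O10 the calculation finds a barrier of 22.4 kcal/mol in the gas phase. The conductor-like model lowers the barrier by 2.9 kcal/mol in acetonitrile and lowers it by 1.5 kcal/mol in toluene. SMD lowers the barrier by 2.6 kcal/mol in acetonitrile and lowers it by 1.3 kcal/mol in toluene. The conductor-like model and SMD lie within 0.5 kcal/mol of each other in the barrier, for each solvent. Charges are IAO charges. The named atoms are C2 and C4 of the ring, the peroxy oxygens O3 and O10, the hydrogen H10, and C8 and O9 of the carbonyl group of the peracid; at them C4-O10, C2-O10 and H10-O9 form, O10-H10 and O10-O3 break, O3-C8 rises to a double bond, and C4-C2 and C8-O9 drop to single bonds. Signs aside, the named atoms bear 0.16 e more charge at the transition state than at the reactant end of the path. Of every 100 steps computed alike whose named atoms bear over 0.10 e more charge, signs aside, at the transition state, acetonitrile in the conductor-like model lowers the barrier in 62, leaves it about the same in 21 and raises it in 17: this step is one of the 62 with the lower barrier; in SMD acetonitrile lowers this step's barrier.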